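`CO/[CH:4]=[CH:8]/[CH:9]=[CH:2]/C.C[CH:1]=[O:5]>>CO[C@@H:4]1[CH:8]=[CH:9][C@H:2](C)[C@H:1](C)[O:5]1`

`C/[CH:2]=[CH:9]/[CH:8]=[CH:4]/Cl.C[CH:1]=[O:5]>>C[C@@H:2]1[CH:9]=[CH:8][C@H:4](Cl)[O:5][C@@H:1]1C`

One class holds both reactions shown: taken from left to right as drawn, either one is a hetero-Diels-Alder reaction of a diene with a heterodienophile.

The methoxy member and the chloro member share acetaldehyde, with a double bond between C1 and O5 and a methyl group on C1. They also share the diene chain C4, C8, C9, C2, with double bonds at C8-C4 and C2-C9 and a methyl group on C2. Each left-hand side consists of two separate molecules, the diene and acetaldehyde. Each right-hand side is a single molecule holding a ring of six atoms: C4, C8, C9, C2, C1 and O5. The right-hand side has two bonds that the left-hand side lacks: the carbon-carbon bond C2-C1 and the carbon-oxygen bond C4-O5. Within the ring, C2-C9 drops to a single bond, C8-C4 drops to a single bond, and C1-O5 drops to a single bond, while C9-C8 rises to a double bond. The one group that is changed is the substituent on C4, methoxy in the methoxy member and chloro in the chloro member. On the left-hand side it sits directly on C4, a terminal carbon of the diene chain and an atom whose bonds change. On the right-hand side it sits on the same atom, now a ring carbon bonded to O5.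

Reactants and products keep the structures optimised at B3LYP-D3(BJ)/def2-SVP, where their harmonic frequencies are computed as well; reaction energies are ranked with their signs, the more negative being the lower, and not ranked at 1.0 kcal/mol or less apart; both reaction energies are defined alike: the difference between the separate, relaxed molecules of the two sides, with the left-hand side subtracted; only the kind of energy changes; level and medium stay B3LYP-D3(BJ)/def2-SVP and the gas phase; the conditions behind a free energy are an ideal gas at 1 atm for each molecule, and 298.15 K; where two molecules become one, the free motion of two is traded for vibration in one, and the entropy so lost puts the reaction energy in free energy above the electronic one.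

The methoxy member has a reaction energy of -24.6 kcal/mol in electronic energy, the chloro member one of -27.2 kcal/mol; the chloro member's reaction energy is the lower of the two, by 2.6 kcal/mol.

The methoxy member's reaction energy in free energy amounts to -5.0 kcal/mol, the chloro member's to -6.8 kcal/mol; the chloro member's reaction energy is the lower of the two, by 1.8 kcal/mol.

The difference, the chloro member's reaction energy less the methoxy member's, is itself a reaction energy: that of a formal exchange, the chloro member's reaction run forwards and the methoxy member's run backwards.

On going from electronic energy to free energy the reaction energy of the methoxy member shifts by +19.6 kcal/mol, the one of the chloro member by +20.4 kcal/mol; the difference was -2.6 kcal/mol and becomes -1.8 kcal/mol: a change of 0.8 kcal/mol.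

In this class, where 479 pairs of 470 reactions are counted, this change of the kind of energy shifts a reaction energy by 18.9 kcal/mol and the difference within a pair by 0.3 kcal/mol, median sizes; in eight pairs out of ten the difference changes by at most 0.7 kcal/mol; for the 337 pairs that can be ranked in electronic energy, the ranking in free energy is the same in 317, reversed in none and too close to call in 20; this pair is part of that count.

Given a further pair from this class, estimate the difference in free energy by the one in electronic energy; eight times out of ten the two lie within 0.7 kcal/mol; of the 337 ranked pairs the ranking survives in 317; the 0.3 kcal/mol of a difference compares with 18.9 kcal/mol for a reaction energy on its own: at least double; the counts compare one setting with the other and give no verdict on the harmonic treatment.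

Carried over unchanged, this pair's difference would be off by 0.8 kcal/mol, outside the 0.7 kcal/mol allowed; and the chloro member keeps the lower reaction energy from electronic energy to free energy.

How often such an estimate holds was counted on some computed cases of the class; for further cases it may hold less often.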